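The problem as set: for the reaction `N[C:1](=[NH2+])[NH:3][O-:2].C[CH:4]=O>>C[C:4](=O)[C:1](N)(N)[NH:3][OH:2]`, how high is the barrier, and where between the reactant side and the product side does the transition state lie? The answer is wanted in the following convention. The RGD1 data set reports no path followed from this saddle point at a DFT level; it assigned the saddle point to this reaction with a trained classifier. The saddle point and the energies are the set's: electronic energies at B3LYP-D3/TZVP in the gas phase, each side as the set optimised it, each molecule on its own. Ours, at B3LYP-D3(BJ)/def2-SVP on the set's geometries, are the bond orders (Wiberg, IAO basis) and the IAO charges.

The solution begins with the drawn structures. The reactant `N[C:1](=[NH2+])[NH:3][O-:2]` carries a formally anionic oxygen, O2, on nitrogen N3, and N3 is bonded to carbon C1, which bears an amino group and a formally cationic iminium nitrogen. The reactant `C[CH:4]=O` offers the aldehyde carbon C4 with its hydrogen H4. In the product `C[C:4](=O)[C:1](N)(N)[NH:3][OH:2]` the C1-C4 bond forms, the O2-H4 bond forms, and the C4-H4 bond breaks. The reacting atoms C1, N3, O2, H4 and C4 form a ring of five atoms at the transition state.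

From the structures the forecaster expected O2 to be a strong base that accepts H4 and C1 to act as the electrophile toward C4. The forecaster reasoned that a neutral product from a charge-separated reactant should temper the barrier. It reasoned that cleaving the aldehyde bond to hydrogen, the small ring and the pyramidalisation of C1 should add to the cost. The hydrogen transfer was expected to be partly complete, and the new carbon-carbon contact was expected to be only partly made.

The geometry comes next, and the optimised saddle point has C1-C4 at 2.34 Å and O2-H4 at 1.17 Å and C4-H4 at 1.47 Å at the transition state. On the carbon-carbon contact: the forecast of 2.15 Å for C1-C4 came out 0.19 Å too short. The forecast of 1.35 Å for C4-H4 came out 0.12 Å too short, which counts as a hit. How far each bond has changed there is a matter of bond orders: C1-C4 has made 28% of its change in bond order, O2-H4 has made 57% of its change in bond order, and C4-H4 has made 56% of its change in bond order. The three forming and breaking bonds have made 47% of their change in bond order on average, and the transition state is central.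

For the height, the calculation gives a barrier of 31.5 kcal/mol above the separate reactants. As to that energy, the blind forecast of 27.0 kcal/mol for the barrier came out 4.5 kcal/mol too low. The two sides differ by a reaction energy that comes to -15.5 kcal/mol. The way back has a reverse barrier of 47.1 kcal/mol above the product.

The answer: a barrier of 31.5 kcal/mol above the separate reactants at B3LYP-D3/TZVP; a central transition state.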